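Step as drawn: `C1C[C:8](=[CH2:2])[C:6]1=[CH2:1].CCOC(=O)C[CH:5]=[O:4]>>CCOC(=O)C[C@H:5]1[CH2:1][C:6]2=[C:8](CC2)[CH2:2][O:4]1`. C1 and C2 are the two methylene ends of `[CH2:1]=[C:6]1CC[C:8]1=[CH2:2]`. C1 sits on C6, C2 sits on C8, and C6 and C8 are neighbours in a four-membered ring. The other partner, `CCOC(=O)C[CH:5]=[O:4]`, is an aldehyde: C5 carries the carbonyl oxygen O4, one hydrogen and a methylene group that leads on to an ethyl ester. Two bonds form, C1-C5 and C2-O4. C5-O4 drops to a single bond, C1-C6 and C8-C2 each drop to a single bond, and C6-C8 rises to a double bond. The new ring holds six atoms, C5, C1, C6, C8, C2 and O4, and it shares C6-C8 with the four-membered ring.

As drawn, from left to right, this step is a hetero-Diels-Alder reaction of a diene with a heterodienophile.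

Now the forecast, from the structures alone. The forecaster reasoned that the ring would hold the methylene ends close together and spare any conformational penalty. It reasoned that the ester one carbon removed from C5 would pull only weakly on the carbonyl. The forecaster judged that the orbital match would be mediocre, and it expected the height of the barrier to go with that match. The forecaster reasoned that swapping a carbon-carbon pi bond and a carbon-oxygen pi bond for two new single bonds would release energy, and it expected the change at the four-membered ring to add to that. From the structures the step should run downhill.

Time for numbers. The setting, unless another is named: electronic energy, ωB97M-V/def2-TZVP//B3LYP-D3(BJ)/def2-SVP, the gas phase, with a barrier measured from the separated molecules. The calculation finds a 22.7 kcal/mol barrier above the separated molecules, in electronic energy at ωB97M-V/def2-TZVP//B3LYP-D3(BJ)/def2-SVP in the gas phase. The blind forecast of 23.0 kcal/mol for the barrier in electronic energy above the separated molecules at ωB97M-V/def2-TZVP//B3LYP-D3(BJ)/def2-SVP in the gas phase turned out 0.3 kcal/mol too high, which counts as a hit.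

Next question: where does the count start? The two partners also form a complex, and that gives a second starting point. From that complex the same saddle point carries a 28.9 kcal/mol barrier above the complex of the two partners, in electronic energy at ωB97M-V/def2-TZVP//B3LYP-D3(BJ)/def2-SVP in the gas phase. Now the distance between the two zeros. Counted from the complex of the two partners the barrier in electronic energy at B3LYP-D3(BJ)/def2-SVP in the gas phase is 8.9 kcal/mol higher than counted from the separated molecules. The depth of the complex is no sharp number here: in a double-zeta basis close partners borrow each other's basis functions, and that lowers both the complex and the transition state by a few kcal/mol against the separated molecules.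

Keep that in mind and move on to the level of theory, with the geometries left alone. One set of structures, the saddle point and the minima on both sides as optimised at B3LYP-D3(BJ)/def2-SVP, gives a barrier in electronic energy above the separated molecules in the gas phase of 16.3 kcal/mol at B3LYP-D3(BJ)/def2-SVP, 15.6 kcal/mol at B3LYP-D3(BJ)/6-31G(d), 23.3 kcal/mol at ωB97X-D/def2-TZVP and 22.7 kcal/mol at ωB97M-V/def2-TZVP. In electronic energy in the gas phase, the change from B3LYP-D3(BJ)/def2-SVP to ωB97X-D/def2-TZVP//B3LYP-D3(BJ)/def2-SVP raises the barrier, counted from the separated molecules, by 7.0 kcal/mol. Staying with the same functional, in electronic energy in the gas phase, the change from B3LYP-D3(BJ)/def2-SVP to B3LYP-D3(BJ)/6-31G(d)//B3LYP-D3(BJ)/def2-SVP moves the barrier, counted from the separated molecules, by 0.7 kcal/mol: the two values count as about the same.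

Solvent comes last, with two continuum models for each of two solvents. Acetonitrile first: the barrier, counted from the separated molecules, rises by 1.3 kcal/mol on the way from the gas phase into a conductor-like polarizable continuum model of acetonitrile, at B3LYP-D3(BJ)/def2-SVP, in electronic energy. With the other model, the barrier, counted from the separated molecules, rises by 1.3 kcal/mol on the way from the gas phase into the SMD (solvation model based on density) continuum model of acetonitrile, at B3LYP-D3(BJ)/def2-SVP, in electronic energy. Toluene next: the barrier, counted from the separated molecules, moves by 0.7 kcal/mol on the way from the gas phase into a conductor-like polarizable continuum model of toluene, at B3LYP-D3(BJ)/def2-SVP, in electronic energy: the two values count as about the same. And with its other model, the barrier, counted from the separated molecules, moves by 1.0 kcal/mol on the way from the gas phase into the SMD (solvation model based on density) continuum model of toluene, at B3LYP-D3(BJ)/def2-SVP, in electronic energy: the two values count as about the same.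

Last note: where the step leads. The step ends with a reaction energy of -24.6 kcal/mol between the separate, relaxed molecules of the two sides, in electronic energy at ωB97M-V/def2-TZVP//B3LYP-D3(BJ)/def2-SVP in the gas phase. The blind forecast of -28.0 kcal/mol for the reaction energy in electronic energy between the separate, relaxed molecules of the two sides at ωB97M-V/def2-TZVP//B3LYP-D3(BJ)/def2-SVP in the gas phase turned out 3.4 kcal/mol too low. The path itself has a reaction energy of -17.6 kcal/mol between the minima at the two ends of the path, in electronic energy at ωB97M-V/def2-TZVP//B3LYP-D3(BJ)/def2-SVP in the gas phase. The same path also carries a reaction energy of -14.0 kcal/mol between the minima at the two ends of the path, in electronic energy at B3LYP-D3(BJ)/def2-SVP in the gas phase.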